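The forecaster's first look went to the boron atom in this reaction: `C[B:9](c1ccccc1Cl)[CH2:3][C:4]#[N:8]>>C[B:9](c1ccccc1Cl)[N:8]=[C:4]=[CH2:3]`.

As drawn, from left to right, this step is a 1,3 shift of boron from carbon to nitrogen in alpha-boryl nitriles.

On the left, B9 carries a methyl group and a chlorophenyl ring, with the chlorine on the ring carbon next to the one bonded to boron. The third bond of B9 goes to the methylene carbon C3. C3 is joined to C4, and C4 ends in the cyano group with N8 at the far end. On the right, B9 sits on N8, and double bonds are drawn on both sides of C4. So B9-C3 breaks, B9-N8 forms, C3-C4 rises to a double bond, and the triple bond C4-N8 becomes a double bond.

The forecaster pictured a cyclic shift, with the empty orbital on boron reaching over toward the lone pair on nitrogen. The forecaster judged the methyl group and the ring to be ordinary sigma donors. It reasoned that boron would stay strongly electrophilic and that the nitrogen lone pair could engage readily. That should lower the cost of the shift.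

The forecaster reasoned that the boron-nitrogen bond would be stronger than the boron-carbon bond, but that the nitrile would be more stable than the ketenimine. Those two effects should roughly offset each other, and the forecaster concluded that the transition state would be central.

The forecaster assumed that both partial bonds would be clearly stretched at the transition state. B9-N8 was thought to be slightly the tighter of the two because the nitrogen lone pair would direct the approach. The forecaster expected the open orbital on boron to keep the barrier down, and it reasoned that bending the straight nitrile unit into a ring would add some cost.

Now the calculation, starting where a chemist's eye goes: the bond that has to break. The optimised structures have a B9-C3 distance of 1.60 Å at the reactant end of the path and a B9-C3 distance of 2.11 Å at the transition state. The forecast of 2.05 Å for B9-C3 proved 0.06 Å too short, which counts as a hit.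

The bond to nitrogen comes next, and here it helps to begin from the finished product. The product end of the path has a B9-N8 distance of 1.40 Å at the product end of the path, and the saddle point has a B9-N8 distance of 1.67 Å at the transition state. The forecast of 1.95 Å for B9-N8 proved 0.28 Å too long.

Lengths give the positions of the atoms; the sharing of electrons needs two further measures. Bond orders are Wiberg bond orders in the IAO basis and charges are IAO charges, at B3LYP-D3(BJ)/def2-SVP.

Take the three atoms that trade partners, each at the two points of the path. Boron starts with 0.33 e on B9 at the reactant end of the path and has 0.32 e on B9 at the transition state. The methylene carbon starts with -0.42 e on C3 at the reactant end of the path and has -0.35 e on C3 at the transition state. The nitrogen starts with -0.26 e on N8 at the reactant end of the path and has -0.26 e on N8 at the transition state.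

Then the bonds themselves, beginning with the two that boron is trading. The saddle point has B9-N8 with a bond order of 0.64 and B9-C3 with a bond order of 0.41. The carbon chain that has to reorganise between the two boron positions shows C3-C4 with a bond order of 1.42 and C4-N8 with a bond order of 2.17.

How far has each of the bonds to boron come? B9-N8 has made 50% of its change in bond order, and B9-C3 has made 66% of its change in bond order. On average the two forming and breaking bonds stand at 58% of their change in bond order. On the overall look of the saddle point, the blind forecast that the transition state would be central holds: the transition state is central.

What remains is what a chemist asks of a step sooner or later: what does it cost in energy? The setting, unless another is named: electronic energy, ωB97M-V/def2-TZVP//B3LYP-D3(BJ)/def2-SVP, the gas phase, with a barrier measured from the minimum at the reactant end of the path. The path runs in one stage.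

The two ends are compared by a reaction energy of 1.5 kcal/mol between the minima at the two ends of the path, in electronic energy at ωB97M-V/def2-TZVP//B3LYP-D3(BJ)/def2-SVP in the gas phase. For the climb itself, the calculation gives a 25.7 kcal/mol barrier above the minimum at the reactant end of the path, in electronic energy at ωB97M-V/def2-TZVP//B3LYP-D3(BJ)/def2-SVP in the gas phase. The blind forecast of 18.0 kcal/mol for the barrier in electronic energy above the minimum at the reactant end of the path at ωB97M-V/def2-TZVP//B3LYP-D3(BJ)/def2-SVP in the gas phase proved 7.7 kcal/mol too low.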